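I begin with what is drawn: `S1(=O)(c2cscc2N(C[C:1]#[CH:9])C(N1Cc1ccccc1)=O)=O.[N+:4](=[N-:3])=[N:8]C1CCCCC1>>C(N1c2c(csc2)S(=O)(=O)N(Cc2ccccc2)C1=O)[c:1]1[cH:9][n:8]([n:4][n:3]1)C1CCCCC1`. On the left stand two molecules. The substrate ends in a triple bond between C1 and C9. C9 carries the terminal hydrogen. C1 is joined to a methylene group, and that group sits on a ring nitrogen. The other ring nitrogen bears a benzyl group and is bonded to the sulfonyl sulfur. The cyclohexyl azide is a chain of three nitrogens. N8 bears the cyclohexyl ring, N4 is the middle atom with the formal positive charge, and N3 is the terminal atom with the formal negative charge. On the right, I read one molecule. C9-N8 forms, and C1-N3 forms. The product carries a new five-membered ring. The benzyl group and the sulfonyl group look the same on both sides.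

This is a cycloaddition of an azide to a terminal alkyne that gives the 1,4-triazole.

I take up the forecast next. The forecaster had the drawings, the bonds that change, the method and what was asked, and no number. The forecaster pictured the new bonds forming in a single step through a cyclic transition state. The forecaster reasoned that the azide would have to bend at its central nitrogen. The forecaster expected the alkyne to bend away from linearity too. The forecaster reasoned that the barrier would be mainly distortion energy. The forecaster thought the methylene group mildly withdrawing and unconjugated with the triple bond. The forecaster reasoned that this group should give only a slight activation. The forecaster judged the cyclohexyl group an ordinary alkyl substituent. The forecaster reasoned that dispersion contact between the cyclohexyl ring and the substrate should lower the barrier a little in the gas phase. The forecaster expected C9-N8 to be the more advanced bond since N8 should carry considerable electron density in the azide's highest occupied orbital. The forecaster expected C1-N3 to be the less advanced bond since C1 would be the substituted alkyne carbon and N3 the terminal azide nitrogen.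

Now I turn to the calculation.

Geometries and energies were computed with the neural network potential OrbMol v2. The potential stands in for ωB97M-V/def2-TZVPD. Geometries and energies both include a correction from a small network trained on similar steps at the potential's target DFT level.

I fix one convention for the energies: gas-phase electronic energy is meant, counted from the separate molecules.

How high does the barrier lie? I commit to the computed figure, a barrier that comes to 17.1 kcal/mol. The blind guess of 19.0 kcal/mol for the barrier came out 1.9 kcal/mol too high. The path was followed from a single starting conformer.

What does the whole step give? The calculation shows a reaction energy that comes to -80.7 kcal/mol between the separated, relaxed molecules of the two sides.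

Next I look at the new bonds in the product. There I find C9-N8 of length 1.35 Å at the path's product end and C1-N3 at 1.36 Å at the product end of the path.

Now the saddle point itself, and I need one more convention: the charges and the Wiberg bond orders were computed with GFN2-xTB. The new bonds show a C9-N8 bond order of 0.27 in the transition structure and a C1-N3 bond order of 0.25. The triple bond and the azide chain show a C9-C1 bond order of 2.59, an N8-N4 bond order of 1.48 and an N4-N3 bond order of 2.09.

Last I take the lengths, one bond at a time. The optimised structure shows C9-N8 measuring 2.11 Å at the saddle point. The guess of 2.10 Å for C9-N8 turned out 0.01 Å too short. Then comes C1-N3 at 2.19 Å at the saddle. The forecast of 2.26 Å for C1-N3 proved 0.07 Å too long.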